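Let us start with what is on the board: `Fc1ccc([CH2:9][C:8][Cl:4])cc1`. At one end we have a benzene ring with a fluorine atom on the carbon opposite the side chain. The side chain begins at C9, which carries the ring, H9 and a second hydrogen. Next to C9 sits C8, and C8 has just two bonds as drawn: one to C9 and one to a chlorine atom. The hydrogens on C9 are the neighbours of this unfilled carbon, and we follow H9.

Here is the step as drawn: `Fc1ccc([CH2:9][C:8][Cl:4])cc1>>Fc1ccc(/[CH:9]=[CH:8]\[Cl:4])cc1`. H9 moves from C9 to C8. H9-C8 forms, H9-C9 breaks, and C9-C8 rises to a double bond. C8 then carries the former H9 and the chlorine, while C9 carries the ring and its remaining hydrogen. Each carbon of the new double bond has two different groups, so two alkenes can result. We have the Z-alkene `Fc1ccc(/C=C\Cl)cc1` and the E-alkene `Fc1ccc(/C=C/Cl)cc1`. In the Z-alkene the ring and the chlorine stand on one side of the double bond; in the E-alkene they stand on opposite sides. The bonds that form and break are identical on the two paths, and the paths go by these two names.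

That leaves us with open questions. Where does H9 stand between C9 and C8 at each transition state? How high is each barrier? What differs between the two saddle points?

We need our terms before we go through the atoms: by bond order is meant the Wiberg bond order in the IAO basis, by charge the IAO charge, at B3LYP-D3(BJ)/def2-SVP. Take the Z-alkene path and look at the migrating hydrogen. The optimised structure has 1.40 Å for H9-C8 and 1.25 Å for H9-C9 at the Z-alkene transition state. Now we cross the fork to the other path, where the optimised structure has 1.35 Å for H9-C8 and 1.28 Å for H9-C9 at the E-alkene transition state.

On to the energies. Both paths leave from the one reactant on the board. Throughout, the level is ωB97M-V/def2-TZVP//B3LYP-D3(BJ)/def2-SVP in the gas phase, the energies are given in electronic energy and a barrier is counted from the reactant at its lowest located minimum, unless something else is named. In the calculation, going from the E-alkene path to the Z-alkene path raises the barrier in electronic energy above the reactant at its lowest located minimum at ωB97M-V/def2-TZVP//B3LYP-D3(BJ)/def2-SVP in the gas phase by 2.2 kcal/mol, from 7.7 kcal/mol to 9.9 kcal/mol. The E-alkene path is favoured over the Z-alkene path, of the paths computed.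

And the two products, how do they compare? The reaction energy in electronic energy between the reactant and the product, each at its lowest located minimum at ωB97M-V/def2-TZVP//B3LYP-D3(BJ)/def2-SVP in the gas phase on the E-alkene path, -60.0 kcal/mol, and that on the Z-alkene path, -59.4 kcal/mol, are about the same.

Back at the saddle points, we can set two quantities aside: the two paths are about the same in the H9-C9 distance and the charge on H9, all at the transition state. Let us spend our time on what differs, beginning at the carbon that receives H9. H9-C8 at the E-alkene transition state, 1.35 Å, is shorter than that bond at the Z-alkene transition state, 1.40 Å. Where does each saddle point sit along its path? The Z-alkene transition state is early, while the E-alkene transition state is central.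

The charges on the two carbons are the next thing to write up. At the carbon that gives up H9, the charge on C9 at the E-alkene transition state, -0.13 e, is more positive than that at the Z-alkene transition state, -0.16 e. At the carbon that receives it, the charge on C8 at the Z-alkene transition state, -0.26 e, is more positive than that at the E-alkene transition state, -0.29 e.

One pair of barriers remains for the board, from the method that gave us the geometries: the barrier in electronic energy above the reactant at its lowest located minimum at B3LYP-D3(BJ)/def2-SVP in the gas phase on the Z-alkene path, 9.2 kcal/mol, is higher than that on the E-alkene path, 8.1 kcal/mol.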